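`O=[C:3]=[CH:1]Br.C[Si](C)(C)CC[CH:4]=[O:9]`

Asked for here are the barrier of the step below in two kinds of calculation, its place among the steps of its class, and the allowance to make on a next step of that class. Bromine and one hydrogen sit on C1, the terminal carbon of the ketene; next to it stands C3, the central carbon, with a double bond to C1 and a double bond to an oxygen atom that carries no label. In the other molecule, C4 is an aldehyde carbon with one hydrogen, a double bond to O9, and a chain of two methylene groups that ends at a silicon atom with three methyl groups. The reaction as drawn is `O=[C:3]=[CH:1]Br.C[Si](C)(C)CC[CH:4]=[O:9]>>C[Si](C)(C)CC[C@H:4]1[C@@H:1](Br)[C:3](=O)[O:9]1`. The step drawn here, read from left to right, is a [2+2] cycloaddition of a ketene with a carbonyl compound to a beta-lactone. Two bonds form between the molecules: C1-C4 joins the terminal ketene carbon to the aldehyde carbon, and C3-O9 joins the central ketene carbon to the aldehyde oxygen. Each molecule gives up one double bond: C1-C3 drops to a single bond, and C4-O9 drops to a single bond. The double bond from C3 to its unlabelled oxygen stands on both sides of the arrow. No atom leaves either molecule. The product holds a new four-membered ring of C1, C3, O9 and C4, in which C3 is the carbonyl carbon of a cyclic ester, C1 bears bromine and hydrogen, and C4 bears hydrogen and the silicon-bearing chain. C1 and C4 are drawn as stereocentres, each with a defined configuration. Counted from the separated molecules: electronic energies, gas phase, geometries from B3LYP-D3(BJ)/def2-SVP throughout. This step's barrier reads 13.3 kcal/mol at B3LYP-D3(BJ)/def2-SVP and 17.1 kcal/mol at ωB97M-V/def2-TZVP, a move by +3.8 kcal/mol. The class's own record, 357 steps computed alike: a median move of +4.8 kcal/mol, eight of ten from +3.5 kcal/mol to +6.6 kcal/mol: this step lies inside that span. Add the class's median to a barrier at B3LYP-D3(BJ)/def2-SVP: in eight of ten or more of these steps the sum lay within 1.8 kcal/mol of the barrier at ωB97M-V/def2-TZVP; on a next step of the class allow for as much. Tried on this step: 18.1 kcal/mol expected, 17.1 kcal/mol found at ωB97M-V/def2-TZVP: off by 1.0 kcal/mol, inside the allowance.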